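`C[C:2](Cl)=[C:6]=O.CC(C)C=[C:4]=[O:3]`

C2 bears a methyl group and a chlorine, and C6 next to it bears only its oxygen; C4 bears O3, and the carbon next to C4 bears an isopropyl group: `C[C:2](Cl)=[C:6]=O.CC(C)C=[C:4]=[O:3]>>CC(C)/C=[C:4]1\[C@:2](C)(Cl)[C:6](=O)[O:3]1`.

The step drawn here, read from left to right, is a [2+2] cycloaddition of two ketenes to a 4-alkylidene beta-lactone (the diketene type).

Which bonds change? C2-C4 forms and C6-O3 forms. C2-C6 drops to a single bond, and C4-O3 drops to a single bond. The product as drawn holds a four-membered ring.

What could be expected from these structures alone? The forecaster reasoned that a ketene would offer an electrophilic central carbon and a nucleophilic alpha carbon. The chlorine on C2 should temper the nucleophilicity of that carbon, while the methyl group should restore some of it. Both groups should also get in the way at C2 as it becomes a quaternary centre. The forecaster expected a barrier above that of unsubstituted ketenes. The forecaster reasoned that the new bonds would outweigh the cost of the four-membered ring, so the step should run downhill. The forecaster expected less energy to be released than with unsubstituted ketenes, because the new quaternary centre would cost something.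

How high is the barrier? As a convention for what comes next, barriers are counted from the separated molecules; unless something else is named they are given in electronic energy, in the gas phase, at ωB97M-V/def2-TZVP//B3LYP-D3(BJ)/def2-SVP. The calculation arrives at a 22.0 kcal/mol barrier in electronic energy above the separated molecules at ωB97M-V/def2-TZVP//B3LYP-D3(BJ)/def2-SVP in the gas phase. On the height of the step, the blind forecast of 28.0 kcal/mol for the barrier in electronic energy above the separated molecules at ωB97M-V/def2-TZVP//B3LYP-D3(BJ)/def2-SVP in the gas phase was 6.0 kcal/mol too high.

Does that number survive a change in the kind of energy? Zero-point energy is the vibrational energy that a molecule keeps even at absolute zero. With that term the saddle point carries a 22.8 kcal/mol barrier in electronic energy with zero-point energy above the separated molecules at ωB97M-V/def2-TZVP//B3LYP-D3(BJ)/def2-SVP in the gas phase. Next in line stands a 22.2 kcal/mol barrier in enthalpy above the separated molecules at ωB97M-V/def2-TZVP//B3LYP-D3(BJ)/def2-SVP in the gas phase. One step further comes a 36.0 kcal/mol barrier in free energy (harmonic, 1 atm) above the separated molecules at ωB97M-V/def2-TZVP//B3LYP-D3(BJ)/def2-SVP in the gas phase. Going from electronic energy to free energy (harmonic, 1 atm) at B3LYP-D3(BJ)/def2-SVP in the gas phase raises the barrier, counted from the separated molecules, by 14.0 kcal/mol. A separate treatment of the low modes yields a 36.6 kcal/mol barrier in free energy (low modes after Grimme, 1 atm) above the separated molecules at ωB97M-V/def2-TZVP//B3LYP-D3(BJ)/def2-SVP in the gas phase. The other standard state brings a 34.1 kcal/mol barrier in free energy (harmonic, 1 M) above the separated molecules at ωB97M-V/def2-TZVP//B3LYP-D3(BJ)/def2-SVP in the gas phase, and with both choices there is a 34.7 kcal/mol barrier in free energy (low modes after Grimme, 1 M) above the separated molecules at ωB97M-V/def2-TZVP//B3LYP-D3(BJ)/def2-SVP in the gas phase.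

Where does the count begin? The calculation then shows a 26.6 kcal/mol barrier in electronic energy above the complex of the two partners at ωB97M-V/def2-TZVP//B3LYP-D3(BJ)/def2-SVP in the gas phase. Beside it stands a 30.3 kcal/mol barrier in free energy (harmonic, 1 atm) above the complex of the two partners at ωB97M-V/def2-TZVP//B3LYP-D3(BJ)/def2-SVP in the gas phase. Counted from the complex of the two partners the barrier in electronic energy at B3LYP-D3(BJ)/def2-SVP in the gas phase is 6.9 kcal/mol higher than counted from the separated molecules. Keep basis-set superposition in mind: with a double-zeta basis, partners that sit close use each other's basis functions, so the complex and the saddle point both come out a few kcal/mol too low relative to the separated molecules.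

Where does the step lead? For the two sides as a whole there is a reaction energy in electronic energy between the separate, relaxed molecules of the two sides at ωB97M-V/def2-TZVP//B3LYP-D3(BJ)/def2-SVP in the gas phase that comes to -36.2 kcal/mol. The blind forecast of -18.0 kcal/mol for the reaction energy in electronic energy between the separate, relaxed molecules of the two sides at ωB97M-V/def2-TZVP//B3LYP-D3(BJ)/def2-SVP in the gas phase was 18.2 kcal/mol too high. Along the path itself comes a reaction energy in electronic energy between the minima at the two ends of the path at ωB97M-V/def2-TZVP//B3LYP-D3(BJ)/def2-SVP in the gas phase that comes to -31.6 kcal/mol. The same two ends give a reaction energy in electronic energy between the minima at the two ends of the path at B3LYP-D3(BJ)/def2-SVP in the gas phase that comes to -29.2 kcal/mol.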